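Two bonds have to break in `CN(C)C(=O)c1ccccc1-[c:8]1[n:7][n:5][n:6](C)[n:2]1>>CN(C)C(=O)c1ccccc1[C:8]#[N+:2][N-:6]C.[N:7]#[N:5]`: C8-N7 and N6-N5. The reactant holds a five-membered ring of one carbon and four nitrogens. Within it, N6 carries the methyl group, and C8 carries a benzene ring whose neighbouring carbon bears the dimethylamide group. Once C8-N7 and N6-N5 are gone, N7 and N5 leave as dinitrogen, with N5-N7 drawn as a triple bond. C8 and N2 stay joined, with C8-N2 drawn as a triple bond as well. N6 remains attached to N2 and keeps its methyl group; the drawing places a negative formal charge on N6 and a positive one on N2.

As drawn, from left to right, this step is a loss of dinitrogen from a 2,5-disubstituted tetrazole to a nitrile imine.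

How high does the saddle point between these two ends stand? And when that height is quoted, how much depends on the kind of energy and on the level of theory?

Barriers are counted from the reactant at its lowest located minimum; unless something else is named they are given in electronic energy, in the gas phase, at ωB97M-V/def2-TZVP//B3LYP-D3(BJ)/def2-SVP. For this saddle point the calculation finds a barrier in electronic energy above the reactant at its lowest located minimum at ωB97M-V/def2-TZVP//B3LYP-D3(BJ)/def2-SVP in the gas phase that comes to 49.8 kcal/mol.

The kinds of energy can now be taken in turn. Including zero-point energy leads to a barrier in electronic energy with zero-point energy above the reactant at its lowest located minimum at ωB97M-V/def2-TZVP//B3LYP-D3(BJ)/def2-SVP in the gas phase that comes to 46.3 kcal/mol. The enthalpy of activation is the difference in enthalpy between the saddle point and the reactant at constant pressure. For this step it appears as a barrier in enthalpy above the reactant at its lowest located minimum at ωB97M-V/def2-TZVP//B3LYP-D3(BJ)/def2-SVP in the gas phase that comes to 46.8 kcal/mol. Free energy is the next kind, where the harmonic treatment yields a barrier in free energy (harmonic, 1 atm) above the reactant at its lowest located minimum at ωB97M-V/def2-TZVP//B3LYP-D3(BJ)/def2-SVP in the gas phase that comes to 45.8 kcal/mol. Changing the standard state yields a barrier in free energy (harmonic, 1 M) above the reactant at its lowest located minimum at ωB97M-V/def2-TZVP//B3LYP-D3(BJ)/def2-SVP in the gas phase that comes to 45.8 kcal/mol. Turning to the treatment of low modes, the computed entry is a barrier in free energy (low modes after Grimme, 1 atm) above the reactant at its lowest located minimum at ωB97M-V/def2-TZVP//B3LYP-D3(BJ)/def2-SVP in the gas phase that comes to 45.9 kcal/mol. Its counterpart at the other standard state is a barrier in free energy (low modes after Grimme, 1 M) above the reactant at its lowest located minimum at ωB97M-V/def2-TZVP//B3LYP-D3(BJ)/def2-SVP in the gas phase that comes to 45.9 kcal/mol.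

The geometries can also stay as they are while the method of the energy is exchanged. Keeping the structures of the saddle point and of the minima on both sides as B3LYP-D3(BJ)/def2-SVP gave them, the barrier in electronic energy above the reactant at its lowest located minimum in the gas phase is 41.9 kcal/mol at B3LYP-D3(BJ)/def2-SVP, 40.4 kcal/mol at B3LYP-D3(BJ)/6-31G(d), 38.6 kcal/mol at B3LYP-D3(BJ)/def2-TZVP, 49.4 kcal/mol at ωB97X-D/6-311+G(d,p) and 49.8 kcal/mol at ωB97M-V/def2-TZVP. With the functional kept, set against B3LYP-D3(BJ)/def2-SVP, B3LYP-D3(BJ)/6-31G(d)//B3LYP-D3(BJ)/def2-SVP lowers the barrier, counted from the reactant at its lowest located minimum, by 1.4 kcal/mol, both in electronic energy in the gas phase. In the same comparison, set against B3LYP-D3(BJ)/def2-SVP, B3LYP-D3(BJ)/def2-TZVP//B3LYP-D3(BJ)/def2-SVP lowers the barrier, counted from the reactant at its lowest located minimum, by 3.3 kcal/mol, both in electronic energy in the gas phase. Changing the functional as well, set against B3LYP-D3(BJ)/def2-SVP, ωB97X-D/6-311+G(d,p)//B3LYP-D3(BJ)/def2-SVP raises the barrier, counted from the reactant at its lowest located minimum, by 7.5 kcal/mol, both in electronic energy in the gas phase.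

The step has a reaction energy of 21.0 kcal/mol in electronic energy between the minima at the two ends of the path at B3LYP-D3(BJ)/def2-SVP in the gas phase. It has a reaction energy of 23.0 kcal/mol in electronic energy between the minima at the two ends of the path at ωB97M-V/def2-TZVP//B3LYP-D3(BJ)/def2-SVP in the gas phase.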